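`O=[CH:7][N:8](O)[CH:1]=[CH2:5]`

What happens in this step, and what margin do I keep on its barrier for a further step of the same class?

The ring in which the bonds change holds four reacting atoms at the saddle point, C7, N8, C1 and C5, in the step `O=[CH:7][N:8](O)[CH:1]=[CH2:5]>>O=[CH:7][CH2:5]/[CH:1]=[N:8]/O`. The steps of one class all share one pattern of changing bonds between the same elements; in this step a carbon-carbon bond forms, a carbon-nitrogen bond breaks, a carbon-nitrogen single bond becomes a double bond and a carbon-carbon double bond becomes a single bond; the members are steps that start from one molecule, taken from two public data sets and computed anew. The sorting looks at the changing bonds and at which of them share an atom, at nothing beyond in the molecule; the members hold up to 10 non-hydrogen atoms.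

Start with the reactant, `[CH2:5]=[CH:1][N:8](O)[CH:7]=O`. Its nitrogen, N8, bears three groups: the formyl carbon C7, a hydroxyl group and a vinyl group joined through C1. C7 carries the formyl oxygen and one hydrogen. C1 carries one hydrogen and is doubly bonded to C5, the methylene end of the vinyl group. C7 and C5 have no bond between them in the reactant; they are linked through N8 and C1, three bonds apart. The new bond C7-C5 forms at the methylene end, and N8-C7 breaks. In the same step N8-C1 rises to a double bond and C1-C5 drops to a single bond. The product, `O=[CH:7][CH2:5]/[CH:1]=[N:8]/O`, is an aldehyde and an oxime on a chain of three carbons: C5 is now a methylene carbon between the formyl carbon C7 and C1, C1 bears one hydrogen and its new double bond to N8, and N8 bears that double bond and the hydroxyl group, drawn trans to C5.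

B3LYP-D3(BJ)/def2-SVP for energies, geometries and harmonic frequencies alike, an ideal gas at 298.15 K and 1 atm; in this class one molecule passes through the saddle point, and barriers count from the minimum at the reactant end of the path. From electronic to Gibbs free energy a barrier adds three changes: zero-point energy, thermal enthalpy, and entropy times minus the temperature. This step's barrier is 58.8 kcal/mol in electronic energy and 57.0 kcal/mol in free energy: a correction of -1.8 kcal/mol. Over 194 counted steps of the class: a median correction of -1.7 kcal/mol, -3.4 kcal/mol to -0.6 kcal/mol for four in five; this step's correction lies inside that range. With 1.7 kcal/mol taken off, the electronic barrier met the barrier in free energy within 1.7 kcal/mol in at least four of five counted steps; the same serves for a further step of the class. 58.8 kcal/mol less 1.7 kcal/mol leaves 57.1 kcal/mol; computed: 57.0 kcal/mol; the gap, 0.1 kcal/mol, lies inside the margin.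

How often such an estimate holds was counted on some computed cases of the class; for further cases it may hold less often.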